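Let us begin at the whiteboard with the bonds that change, read off the drawn reaction `CC[C:7](=O)[NH:2][CH3:9]>>CC[C:7](=O)[NH2+:2][CH2-:9]`. We have a secondary amide: a propanoyl group on nitrogen, and a methyl group on that same nitrogen. One hydrogen of the methyl group goes over to the neighbouring nitrogen: C9-H9 breaks and N2-H9 forms. We draw the product with a formal negative charge on carbon and a formal positive charge on nitrogen.

Bond by bond, the Wiberg order (IAO basis, at B3LYP-D3(BJ)/def2-SVP) at the reactant end of the path, then at the transition state, then at the product end: N2-H9 0.01, 0.66, 0.87; C9-H9 0.96, 0.22, 0.01; C7-N2 1.21, 1.06, 0.88.

Over the bonds that form or break (N2-H9 and C9-H9), and not over those that only change their order, the synchronicity at the transition state comes to 0.98; at 1 all of them would have gone through the same share of their change in bond order.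

In the mode that belongs to the single imaginary frequency of 869i cm-1 at the transition state, C9-H9 has the largest share of the stretching of the two forming and breaking bonds: 90%.

Again reactant end, transition state, product end of the path: the named atoms' IAO charges, at B3LYP-D3(BJ)/def2-SVP, in e: C9 -0.28, -0.51, -0.60; H9 0.13, 0.32, 0.30; N2 -0.33, -0.39, -0.20; C7 0.42, 0.45, 0.40.

C9 is the methyl carbon on the amide nitrogen, and in the product drawing it is the methylene carbon that carries the formal negative charge; on the way to the transition state C9 has become more negative by 0.23 e: the largest such shift among the named atoms. H9 is the hydrogen that we draw on the methyl carbon on the left and on the nitrogen on the right, and among the named atoms H9 has become more positive by 0.19 e on the way to the transition state, more than any other.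

Signs left aside, there is more charge on the named atoms at the transition state than at the reactant end of the path or at the product end.

For this passage of H9 from the methyl carbon to the amide nitrogen, the calculation gives a 95.7 kcal/mol barrier in electronic energy above the minimum at the reactant end of the path at ωB97M-V/def2-TZVP//B3LYP-D3(BJ)/def2-SVP in the gas phase.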